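`Br/[CH:3]=[CH:1]/[CH:8]=[CH2:7].C1CC1[CH:6]=[O:5]>>Br[C@@H:3]1[CH:1]=[CH:8][CH2:7][C@@H:6](C2CC2)[O:5]1`

`Br/[CH:3]=[CH:1]/[CH:8]=[CH2:7].CC(C)[CH:6]=[O:5]>>CC(C)[C@@H:6]1[CH2:7][CH:8]=[CH:1][C@@H:3](Br)[O:5]1`

Read from left to right, both reactions drawn here are of one class: each is a hetero-Diels-Alder reaction of a diene with a heterodienophile.

The diene is common to the cyclopropyl member and the isopropyl member: a butadiene chain of four carbons, C3, C1, C8 and C7, with a bromine atom on C3 and a methylene end at C7. The partner in each case is an aldehyde, whose carbonyl group consists of C6 and O5. Two bonds form in both reactions: C7-C6 joins the methylene end of the diene to the carbonyl carbon, and C3-O5 joins the bromine-bearing carbon to the carbonyl oxygen. No bond breaks. C1-C3 drops to a single bond, C7-C8 drops to a single bond, C6-O5 drops to a single bond, and C8-C1 rises to a double bond. The one group that is changed stands on C6, an atom that gains a bond: the cyclopropyl member has a cyclopropyl ring there, the isopropyl member an isopropyl group. Each product is a six-membered ring of C3, C1, C8, C7, C6 and O5, with bromine on C3, the changed group on C6 and O5 between these two carbons; both carbons are stereocentres as drawn.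

The geometries come from the gas phase for both media; for either member a barrier is the height above the separated molecules; two barriers that lie 1.0 kcal/mol or less apart count as too close to call; electronic energy and the level B3LYP-D3(BJ)/def2-SVP hold for every barrier here. The members are compared by their exo transition states, and the endo ones are left out.

In the gas phase the barrier is 25.5 kcal/mol for the cyclopropyl member and 22.4 kcal/mol for the isopropyl member; the isopropyl member's is the lower by 3.1 kcal/mol.

The cyclopropyl member's barrier stands at 25.8 kcal/mol and the isopropyl member's at 23.1 kcal/mol in a conductor-like polarizable continuum model of toluene; the gap is 2.7 kcal/mol, and the lower barrier is the isopropyl member's.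

Between the gas phase and the conductor-like model of toluene the two barriers move by +0.3 kcal/mol (the cyclopropyl member) and +0.7 kcal/mol (the isopropyl member); the gap, the isopropyl member's barrier less the cyclopropyl member's, goes from -3.1 kcal/mol to -2.7 kcal/mol: a move of 0.4 kcal/mol.

With 507 pairs of 515 reactions of this class counted, the same change of medium moves a barrier by 0.5 kcal/mol in the median and a pair's gap by 0.3 kcal/mol, sizes without sign; eight of ten gaps move by 0.7 kcal/mol or less; 355 of the pairs have a gap that is called in the gas phase: in the conductor-like model of toluene the order is kept in 337 of these, turned round in none and too close to call in 18; this pair is one of those counted.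

If a further pair of this class is in question, what the gap is in the gas phase serves as the estimate in the conductor-like model of toluene, and 0.7 kcal/mol is what eight of ten keep within; the barriers themselves move somewhat further: 0.5 kcal/mol in the median against 0.3 kcal/mol, less than twice as far; these numbers leave aside how near the continuum model comes to the truth.

This pair's gap moves by 0.4 kcal/mol, within the 0.7 kcal/mol that eight of ten keep; the order of the two holds, with the isopropyl member the lower in the gas phase as in the conductor-like model of toluene.

How often such an estimate holds was counted on some computed cases of the class; for further cases it may hold less often.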